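Start with what the drawing gives you: `C[C:2](/[CH:1]=[CH:6]/C(=O)C(F)(F)F)=[N+:7]=[N-:3]>>C[C:2]1=[CH:1][C@H:6](C(=O)C(F)(F)F)[N:3]=[N:7]1`. Look at C2: it carries a methyl group and the two nitrogens N7 and N3 of the diazo unit. Its neighbour C1 bears a hydrogen and is double-bonded to C6. And C6? It holds a hydrogen and a carbonyl group, and that carbonyl group ends in a trifluoromethyl group.

As drawn, from left to right, this step is a 1,5-electrocyclisation of a vinyldiazo compound to a 3H-pyrazole.

Which bonds have to change? N3, the end of the diazo unit, has to reach C6, so C6-N3 forms. C6-C1 and C2-N7 drop to single bonds and C1-C2 rises to a double bond. The product as drawn has a five-membered ring. How far has the new bond come at the transition state? How far have its neighbours moved there? Which atoms carry what charge as the ring closes? How high is the climb, and where does the step end? The drawing leaves these questions open, so take them in turn.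

The bond orders are of Wiberg's kind, in the IAO basis and the charges are IAO charges, at B3LYP-D3(BJ)/def2-SVP. The optimised transition state has C6-N3 at 2.24 Å at the transition state and C6-N3 with a bond order of 0.38. Around it stand C6-C1 with a bond order of 1.29, C1-C2 with a bond order of 1.53 and N7-N3 with a bond order of 2.21. For scale, the product has C6-N3 at 1.50 Å at the product end of the path. C6-N3 has made 34% of its change in bond order at the transition state. This is an early transition state. The path runs in one stage.

Where do the two meeting atoms stand in charge? The calculation has -0.24 e on C6 at the reactant end of the path and -0.25 e on C6 at the transition state. On the nitrogen end the pair is -0.07 e on N3 at the reactant end of the path and -0.03 e on N3 at the transition state.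

Now the height of the climb. The level is ωB97M-V/def2-TZVP//B3LYP-D3(BJ)/def2-SVP in the gas phase, the energies are given in electronic energy with zero-point energy and a barrier is counted from the minimum at the reactant end of the path, unless something else is named. In the calculation the step faces a 23.0 kcal/mol barrier at ωB97M-V/def2-TZVP//B3LYP-D3(BJ)/def2-SVP in the gas phase, in electronic energy with zero-point energy, above the minimum at the reactant end of the path. Does the medium touch that barrier? The barrier, counted from the minimum at the reactant end of the path, moves by 0.0 kcal/mol on the way from the gas phase into the SMD (solvation model based on density) continuum model of acetonitrile, at B3LYP-D3(BJ)/def2-SVP, in electronic energy: the two values count as about the same. And where does it all finish? The step ends with a -5.6 kcal/mol reaction energy at ωB97M-V/def2-TZVP//B3LYP-D3(BJ)/def2-SVP in the gas phase, in electronic energy with zero-point energy, between the minima at the two ends of the path.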